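The cyanomethyl member: `N#CC/[CH:9]=[S+:2]/[O-:6].C[C:4]#[C:5]c1ccoc1>>C[C:4]1=[C:5](c2ccoc2)[C@@H:9](CC#N)[S:2][O:6]1`

The methyl member: `C/[CH:9]=[S+:2]/[O-:6].C[C:4]#[C:5]c1ccoc1>>C[C@@H:9]1[S:2][O:6][C:4](C)=[C:5]1c1ccoc1`

The two reactions shown share their class: either one, taken from left to right as drawn, is a 1,3-dipolar cycloaddition of a sulfine (a thiocarbonyl oxide) to an alkyne.

Same in both: the left-hand side holds the alkyne, with a methyl group on C4 and a furan ring on C5, plus a sulfine in which C9 is doubly bonded to S2 and S2 carries O6. The right-hand side of each is one molecule, a five-membered ring running C4, C5, C9, S2, O6. Two bonds form, C9-C5 and O6-C4; neither exists on the left. C9-S2 drops to a single bond. C5-C4 is a triple bond on the left and a double bond in the ring on the right. The formal charges of the left, plus on S2 and minus on O6, are gone on the right. Note for later: the one thing that differs is the group on C9. In the cyanomethyl member it is a methylene carbon carrying the cyano group; in the methyl member it is a methyl group. On both sides of each reaction this group sits directly on C9, an atom whose bonds change, and the cyano group stands on C9's neighbour.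

Either member's reaction energy is a difference between the separate, relaxed molecules of the two sides: right-hand side less left-hand side; reactants and products keep the structures optimised at B3LYP-D3(BJ)/def2-SVP, where their harmonic frequencies are computed as well; the level B3LYP-D3(BJ)/def2-SVP and the gas phase are common to the four reaction energies; two reaction energies within 1.0 kcal/mol of each other are too close to call; otherwise the more negative one is named as the lower; the conditions behind a free energy are an ideal gas at 1 atm for each molecule, and 298.15 K; both reactions join two molecules into one; the entropy lost with the free motion of two molecules enters only the free energy, with a plus sign.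

The cyanomethyl member's reaction energy in electronic energy amounts to -67.0 kcal/mol, the methyl member's to -62.6 kcal/mol: a difference of 4.4 kcal/mol, and the cyanomethyl member lies lower.

In free energy the reaction energy of the cyanomethyl member is -48.0 kcal/mol and that of the methyl member -43.9 kcal/mol: the cyanomethyl member is lower in reaction energy by 4.1 kcal/mol.

Subtracting the cyanomethyl member's reaction energy from the methyl member's gives the energy of a formal exchange: the methyl member's reaction forwards, the cyanomethyl member's backwards.

The cyanomethyl member's reaction energy shifts by +19.0 kcal/mol between electronic energy and free energy; the methyl member's shifts by +18.7 kcal/mol; that takes the difference from +4.4 kcal/mol to +4.1 kcal/mol: a change of 0.3 kcal/mol.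

The count for this class covers 566 pairs built from 461 reactions: the median shift of a reaction energy is 17.2 kcal/mol in size, the median change of a difference 0.6 kcal/mol; eight in ten differences change by 1.0 kcal/mol or less; 435 pairs can be ranked in electronic energy, and in free energy the ranking is unchanged in 403, reversed in none and lost, as too close, in 32; that count includes this pair.

In the case of one more pair from this class, estimate the difference in free energy by the one in electronic energy; eight times out of ten the two lie within 1.0 kcal/mol; the lower member stays the lower in 403 of 435 pairs that can be ranked; one reaction energy alone shifts by 17.2 kcal/mol in the median, at least double the 0.6 kcal/mol of a difference; what is measured is the change of the kind of energy, not the error of the harmonic treatment.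

The rule, applied to this pair, misses by 0.3 kcal/mol, within the 1.0 kcal/mol allowed; the ranking is the same both times: the cyanomethyl member lies lower in electronic energy and in free energy.

How often such an estimate holds was counted on some computed cases of the class; for further cases it may hold less often.

The def2-SVP basis is too small for the bonds of oxidised sulfur. B3LYP-D3(BJ)/def2-SVP puts the electronic reaction energies too low: on the same geometries ωB97M-V/def2-TZVP gives -55.7 kcal/mol for the cyanomethyl member and -51.4 kcal/mol for the methyl member.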